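The bonds to pick out in `O=[C:9]1[CH2:3][C@@:2](c2ccoc2)(C(F)(F)F)[O:5]1>>O=[C:9]=[CH2:3].FC(F)(F)[C:2](c1ccoc1)=[O:5]` are C3-C2 and O5-C9, which break, and C3-C9 and C2-O5, which each rise to a double bond. The step drawn here, read from left to right, is a [2+2] cycloreversion of a beta-lactone to a ketene and a carbonyl compound. The reactant is built on a four-membered ring whose atoms run C9, C3, C2, O5 and back to C9. C9 is the carbonyl carbon of this cyclic ester: it bears an exocyclic oxygen through a double bond and is singly bonded to C3 and to the ring oxygen O5. C3 is a methylene carbon with two hydrogens, lying between C9 and C2. O5 links C9 to C2. C2 is a quaternary carbon: beyond C3 and O5 it bears the trifluoromethyl group and a furan ring, attached through the furan's beta carbon. These four different groups make C2 a stereocentre, drawn with one defined configuration. C3-C2 and O5-C9 are opposite sides of the ring, and breaking both gives two separate molecules. The ketene `[CH2:3]=[C:9]=O` has its new C3-C9 double bond next to the carbon-oxygen double bond at C9, and C3 retains its two hydrogens. In the carbonyl compound `[O:5]=[C:2](c1ccoc1)C(F)(F)F`, the new C2-O5 double bond leaves C2 bearing O5, the trifluoromethyl group and the furan ring, and the stereocentre of the reactant is gone. The geometries come from B3LYP-D3(BJ)/def2-SVP; the barriers, electronic energies in the gas phase, count from the reactant at its lowest located minimum. From B3LYP-D3(BJ)/def2-SVP to ωB97M-V/def2-TZVP this step's barrier goes from 50.8 kcal/mol to 58.0 kcal/mol: by +7.2 kcal/mol. Among the 161 steps of its class computed alike the median move is +5.4 kcal/mol; between +3.5 kcal/mol and +7.9 kcal/mol lie eight of ten: this step lies inside that span. The barrier at B3LYP-D3(BJ)/def2-SVP with the class's median added came within 2.5 kcal/mol of the barrier at ωB97M-V/def2-TZVP in eight of ten or more of these steps: allow for as much on a next step of the class. Held against this step: the sum, 56.2 kcal/mol, lies 1.8 kcal/mol from the barrier at ωB97M-V/def2-TZVP, 58.0 kcal/mol: inside the allowance.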